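In the step `CC1(C[Si](C)(C)C)C[C:5](=[O+:4][O-:7])C1>>C[Si](C)(C)C[C@]1(C)C[C@@:5]2(C1)[O:4][O:7]2`, how far has the new bond come at the transition state, and how high is the barrier to reach it?

The step drawn here, read from left to right, is a closure of a carbonyl oxide to a dioxirane.

Start from the structures. The reactant holds a four-membered carbon ring. One ring carbon bears a methyl group and a trimethylsilylmethyl group, and a methylene group on each side separates that carbon from C5. C5 is doubly bonded to O4, which carries the formal positive charge, and O4 is singly bonded to O7, which carries the formal negative charge. The product carries a three-membered ring of one carbon and two oxygens. Both rings share C5.

One new bond forms, C5-O7, and C5-O4 drops to a single bond. The oxygen-oxygen link is drawn on both sides. The open questions are these: how long is C5-O7 at the saddle point, how far have the bond orders moved there, and what happens to the charges on the atoms of the new bond?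

The optimised transition state has C5-O7 measuring 1.97 Å at the transition state, and the path ends with C5-O7 measuring 1.38 Å at the product end of the path.

For the electronic picture, by bond order is meant the Wiberg bond order in the IAO basis, by charge the IAO charge, at B3LYP-D3(BJ)/def2-SVP. The saddle point carries a C5-O7 bond order of 0.37 at the transition state and a C5-O4 bond order of 1.37. C5-O7 has made 12% of its change in bond order. This is an early transition state, and the path runs in one stage.

Which charges do the atoms of the new bond carry along the way? The calculation assigns a charge of 0.31 e on C5 at the reactant end of the path and a charge of -0.46 e on O7. The saddle point has a charge of 0.43 e on C5 at the transition state and a charge of -0.43 e on O7.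

Now the energy: how high is the climb, and where does the step end? The setting, unless another is named: electronic energy, ωB97M-V/def2-TZVP//B3LYP-D3(BJ)/def2-SVP, the gas phase, with a barrier measured from the reactant at its lowest located minimum. For this step the calculation gives a barrier that comes to 17.4 kcal/mol in electronic energy above the reactant at its lowest located minimum at ωB97M-V/def2-TZVP//B3LYP-D3(BJ)/def2-SVP in the gas phase. The path closes with a reaction energy of -25.1 kcal/mol in electronic energy between the reactant and the product, each at its lowest located minimum at ωB97M-V/def2-TZVP//B3LYP-D3(BJ)/def2-SVP in the gas phase.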